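`C[C:1]([CH3:3])=[CH:8][CH-:4][N+:5]#[C:10]c1ccc(C#N)cc1`

The bonds to make and break are H3-C10, which forms, and H3-C3, which breaks, in this reaction: `C[C:1]([CH3:3])=[CH:8][CH-:4][N+:5]#[C:10]c1ccc(C#N)cc1>>C[C:1](=[CH2:3])/[CH:8]=[CH:4]\[N:5]=[CH:10]\c1ccc(C#N)cc1`. As drawn, from left to right, this step is a [1,6] shift of hydrogen from a methyl group, cis to the dipole on the far carbon of the vinyl group, to the nitrile carbon of a C-vinyl nitrile ylide, giving a 2-azatriene.

Start with the reactant. C1 carries two methyl groups, one of them the C3 group with H3 on it, and C1 is double-bonded to C8. C8 bears one hydrogen and a single bond to C4. C4 bears one hydrogen and the formal negative charge, and it is joined to N5, which bears the formal positive charge. The molecule as a whole is neutral. N5 has a triple bond to C10, and C10, which bears no hydrogen, is joined to a benzene ring with a cyano group on the carbon para to C10. Between C3 and C10 stand four atoms: C1, C8, C4 and N5. Along that chain, C3-C1 rises to a double bond, C1-C8 drops to a single bond and C8-C4 rises to a double bond. The triple bond at N5 becomes a double bond. In the product, `[CH2:3]=[C:1](C)/[CH:8]=[CH:4]\[N:5]=[CH:10]\c1ccc(C#N)cc1`, C3 is a methylene end on C1, C10 bears the former H3 beside the benzene ring, and both formal charges are gone. As drawn, C1 and N5 stand cis across the new double bond at C8, and the benzene ring stands trans to C4 across the double bond at N5.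

Both barriers count from the reactant at its lowest located minimum, at B3LYP-D3(BJ)/def2-SVP in the gas phase, with geometries and harmonic frequencies of that level; in this class one molecule passes through the saddle point. Zero-point energy is what a molecule's vibrations keep at absolute zero; a barrier takes in its change from starting point to saddle point. -2.1 kcal/mol: that is the correction of this step, whose barrier is 12.5 kcal/mol in electronic energy and 10.4 kcal/mol with zero-point energy. Over 166 counted steps of the class: a median correction of -2.2 kcal/mol, -2.5 kcal/mol to -2.0 kcal/mol for four in five; this step's correction lies inside that range. An estimate for a further step of the class: its electronic barrier with 2.2 kcal/mol taken off, give or take 0.3 kcal/mol; at least four counted steps in five bear that out. Here: 10.3 kcal/mol with the median correction, 10.4 kcal/mol by the calculation: 0.1 kcal/mol apart, inside the margin.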